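`c1cc(/[CH:7]=[CH:8]/[CH2:3][S:5][C:9]#[N:1])co1`

One bond has to form, N1-C7, and one has to break, S5-C3, and you can read both off the reaction: `c1cc(/[CH:7]=[CH:8]/[CH2:3][S:5][C:9]#[N:1])co1>>c1cc([C@@H:7]([N:1]=[C:9]=[S:5])[CH:8]=[CH2:3])co1`. What do you see on the left? A chain hangs on the five-membered ring with its oxygen: C7 is bonded to that ring, C7 and C8 share a double bond, C3 is a methylene carbon bonded to S5, and S5 is bonded to C9, which carries N1 by a triple bond. And on the right? C7 holds the ring and now N1 as well, while C3 has become the end of a vinyl group. Walk along the chain and you can see what else has to change. C8-C7 drops to a single bond. C3-C8 rises to a double bond. N1-C9 drops to a double bond. C9-S5 rises to a double bond.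

The step drawn here, read from left to right, is a [3,3]-sigmatropic rearrangement of an allylic cyanate or thiocyanate to an isocyanate or isothiocyanate.

Where do the structures come from? The saddle point and the minima on both sides were optimised at B3LYP-D3(BJ)/def2-SVP in gas phase, and at the saddle point the reacting atoms form a ring of six atoms. Every other level you meet in this case is a single point on those structures. So what does a change of level do to the barrier, how high is the barrier at each level, and where does the product end up? The level is B3LYP-D3(BJ)/def2-SVP in the gas phase, the energies are given in electronic energy and a barrier is counted from the reactant at its lowest located minimum, unless something else is named.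

Which change do you take up to begin with? Take the one that keeps the functional and changes the basis set. In electronic energy in the gas phase, the change from B3LYP-D3(BJ)/def2-SVP to B3LYP-D3(BJ)/def2-TZVP//B3LYP-D3(BJ)/def2-SVP moves the barrier, counted from the reactant at its lowest located minimum, by 0.7 kcal/mol: the two values count as about the same. Now change functional and basis set at once. In electronic energy in the gas phase, the change from B3LYP-D3(BJ)/def2-SVP to M06-2X/6-311+G(d,p)//B3LYP-D3(BJ)/def2-SVP raises the barrier, counted from the reactant at its lowest located minimum, by 7.1 kcal/mol.

And the barriers themselves? Keeping the structures of the saddle point and of the minima on both sides as B3LYP-D3(BJ)/def2-SVP gave them, the barrier in electronic energy above the reactant at its lowest located minimum in the gas phase is 17.8 kcal/mol at B3LYP-D3(BJ)/def2-SVP, 18.5 kcal/mol at B3LYP-D3(BJ)/def2-TZVP and 24.9 kcal/mol at M06-2X/6-311+G(d,p).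

Now turn to the two ends of the path: where does the product stand against the reactant? The calculation gives a reaction energy of -5.3 kcal/mol at B3LYP-D3(BJ)/def2-SVP in the gas phase, in electronic energy, between the reactant and the product, each at its lowest located minimum. Next comes a reaction energy of -0.9 kcal/mol at B3LYP-D3(BJ)/def2-TZVP//B3LYP-D3(BJ)/def2-SVP in the gas phase, in electronic energy, between the reactant and the product, each at its lowest located minimum. With the remaining level you have a reaction energy of -1.3 kcal/mol at M06-2X/6-311+G(d,p)//B3LYP-D3(BJ)/def2-SVP in the gas phase, in electronic energy, between the reactant and the product, each at its lowest located minimum.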